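A: Start with the drawing, `C=[CH:7][C@@H:3](C)[C:4](C)=O`. C3 is the stereogenic carbon. It carries a methyl group, the vinyl group through C7, and the acetyl group through C4. C4 bears the carbonyl oxygen and a methyl group of its own. C7 is the inner alkene carbon and holds H7.

B: And the products?

A: `C=[C:7]=[CH:3]C` and `C[CH:4]=O`. To get there, C3-C4 breaks, C7-H7 breaks and C4-H7 forms. C3-C7 rises to a double bond, so C7 ends up as the middle carbon of the allene.

B: So the reacting atoms are C4, C3, C7 and H7, a ring of four atoms at the transition state. What would one expect from that alone?

A: The forecaster reasoned that so small a cyclic array should be costly to reach. It reasoned also that a vinylic hydrogen should be hard to remove, so the barrier was expected to be very high.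

B: And the sequence?

A: The forecaster thought the two methyl groups and the carbonyl oxygen would help the carbon-carbon cleavage along. It expected C3-C4 to change before C7-H7, with the hydrogen able to cross only once the carbon-carbon bond had stretched. The forecaster argued that this separation should give a path in two stages through a single transition state. The forecaster judged the allene a high-energy product, so the transition state was expected to be late.

B: Then the conventions, ahead of any figure.

A: For the energies, the level is B3LYP-D3(BJ)/def2-SVP in the gas phase and the energies are given in electronic energy, unless something else is named; a barrier is counted from the minimum at the reactant end of the path. For the bonding, by bond order is meant the Wiberg bond order in the IAO basis, by charge the IAO charge.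

B: Where do the four atoms stand at the start of the stretch in which the bonds change?

A: Look at the distance from H7 to C4 and at the two bonds that have to go: at 2% of the stretch of the path in which the bonds change the electronic energy at B3LYP-D3(BJ)/def2-SVP in the gas phase is 31.6 kcal/mol above the minimum at the reactant end of the path, with C4-H7 at 1.89 Å (bond order 0.03), C7-H7 at 1.10 Å (0.89), C3-C4 at 1.62 Å (0.87).

B: Next I would look at the top, and at the same three bonds there.

A: Follow H7 between its two carbons, and the C3-C4 distance beside it: at 55% of that stretch the energy is 88.6 kcal/mol, with C4-H7 at 1.27 Å (bond order 0.55), C7-H7 at 1.52 Å (0.27), C3-C4 at 1.92 Å (0.49).

B: Is that point the saddle?

A: Yes, the transition state comes at 55% of the stretch of the path in which the bonds change. On its position, the blind forecast that the transition state would be late holds: judged by how far the bond changes have come, the transition state is late.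

B: What does the calculation say on the two breaking bonds at the saddle?

A: There, at the transition state, C3-C4 is less advanced than C7-H7.

B: And along the whole path, which bond goes when?

A: The halfway marks first: C7-H7 is half changed at 47% of the stretch of the path in which the bonds change, and C3-C4 is half changed at 56% of that stretch. For the new bond to hydrogen, C4-H7 is half changed at 50% of that stretch. Now the sequence. The blind forecast that C3-C4 would change before C7-H7 along the path has the numbers leaning against it: they put C7-H7 ahead, though not by enough on every measure for a firm call.

B: Then the shape of the path.

A: The forecast that the path would run in two stages does not hold: along the path the bonds change in one stage.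

B: How high is the climb?

A: The path's own geometry level yields an 88.6 kcal/mol barrier in electronic energy above the minimum at the reactant end of the path at B3LYP-D3(BJ)/def2-SVP in the gas phase. A single point on the same geometries comes to a 91.4 kcal/mol barrier in electronic energy above the minimum at the reactant end of the path at ωB97M-V/def2-TZVP//B3LYP-D3(BJ)/def2-SVP in the gas phase.

B: Which leaves the height itself to be judged.

A: The blind forecast of 78.0 kcal/mol for the barrier in electronic energy above the minimum at the reactant end of the path at B3LYP-D3(BJ)/def2-SVP in the gas phase came out 10.6 kcal/mol too low.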